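Look at what the forecaster had in front of it: the reaction drawn as `C[O:8][C:5](=O)[C:1](C)=[C:3](C)C>>C[O:8][C:3](C)(C)[C:1](C)=[C:5]=O`, the list of bonds that change, the level and the medium. It had no number from the calculation, no energy, no length and no charge. You start from the same place, and you can read the drawing with me.

On the left stands an ester. C5 is the carbonyl carbon, and it carries the methoxy oxygen O8. C5 is joined to C1, which bears a methyl group and is double-bonded to C3, and C3 bears two methyl groups. On the right O8 sits on C3, and C1 and C5 are the two carbons of a ketene. What has to happen? The C3-O8 bond forms, the C5-O8 bond breaks, C1-C3 drops to a single bond and C5-C1 rises to a double bond. O8 travels from one end of the three-carbon chain to the other, and at the transition state the reacting atoms form a ring of four atoms: O8, C5, C1 and C3.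

What would you reason from that drawing alone? The forecaster reasoned that O8 would have to bridge C5 and C3 in a tight four-membered arrangement. It argued that orbital overlap would be poor in such an arrangement, and it concluded that the barrier would pay for this. The forecaster judged a ketene plus an ether to be less stable than a conjugated ester, and it expected the step to be uphill. The forecaster concluded that the transition state would be late and would resemble the product. It expected C5-O8 to be largely broken there and C3-O8 to be fairly advanced. The forecaster pictured C3-O8 as the shorter of the two bonds at that point. The forecaster guessed a figure for the barrier and a length for each of these two bonds.

Now leave the drawing and go to the calculation. What does it locate between the two ends? It comes up with a single imaginary frequency of 470i cm-1, and the path runs in one stage.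

How high is that climb? Barriers are counted from the minimum at the reactant end of the path; unless something else is named they are given in electronic energy, in the gas phase, at ωB97M-V/def2-TZVP//B3LYP-D3(BJ)/def2-SVP. On the geometries optimised at B3LYP-D3(BJ)/def2-SVP, the saddle point's and those of the minima on both sides, the barrier in electronic energy above the minimum at the reactant end of the path in the gas phase comes to 52.5 kcal/mol at B3LYP-D3(BJ)/def2-SVP, 58.1 kcal/mol at M06-2X/def2-TZVP and 55.1 kcal/mol at ωB97M-V/def2-TZVP. The blind forecast of 54.0 kcal/mol for the barrier in electronic energy above the minimum at the reactant end of the path at ωB97M-V/def2-TZVP//B3LYP-D3(BJ)/def2-SVP in the gas phase lies 1.1 kcal/mol under the calculated value and counts as a hit.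

And the other end of the path? Next comes a 16.9 kcal/mol reaction energy in electronic energy between the minima at the two ends of the path at ωB97M-V/def2-TZVP//B3LYP-D3(BJ)/def2-SVP in the gas phase.

Now the geometry. Start at the carbonyl carbon, with C5-O8 measuring 1.36 Å at the reactant end of the path and C5-O8 measuring 1.61 Å at the transition state. On this length, the forecast of 2.05 Å for C5-O8 is 0.44 Å longer than the calculated value.

The new bond comes out with C3-O8 measuring 1.43 Å at the product end of the path, and the structure at the top of the climb has C3-O8 measuring 1.95 Å at the transition state. The forecast of 1.85 Å for C3-O8 is 0.10 Å shorter than the calculated value and counts as a hit. Put the two bonds side by side: C5-O8 at the transition state, 1.61 Å, is shorter than C3-O8, 1.95 Å. The forecaster's guess that C3-O8 would be the shorter of the two does not hold.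

Charges and bond orders come next, and charges are IAO charges and bond orders are Wiberg bond orders in the IAO basis, at B3LYP-D3(BJ)/def2-SVP. The two bonds to the travelling oxygen show a C3-O8 bond order of 0.41 at the transition state and a C5-O8 bond order of 0.63. The carbon chain shows a C1-C3 bond order of 1.17 and a C5-C1 bond order of 1.38.

What do the atoms carry? Begin with the carbon that receives the oxygen: the calculation has C3 with a charge of 0.03 e at the reactant end of the path, and then C3 with a charge of 0.27 e at the transition state. At the carbonyl carbon the pair is C5 with a charge of 0.51 e at the reactant end of the path and C5 with a charge of 0.43 e at the transition state. The oxygen in transit has O8 with a charge of -0.33 e at the reactant end of the path and O8 with a charge of -0.36 e at the transition state.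

Then watch the motion over the top of the climb: C3-O8 makes up 71% of the stretching of the two forming and breaking bonds in the imaginary mode, and C5-O8 makes up 29% of the stretching of the two forming and breaking bonds in the imaginary mode. Along the path C3-O8 and C5-O8 change together.

How far have the bonds come? C3-O8 stands at 44% of its change in bond order at the transition state, and C5-O8 stands at 41% of its change in bond order. C3-O8 and C5-O8 are about equally far along at the transition state, with a synchronicity of 0.97 at the transition state. The two forming and breaking bonds have made 42% of their change in bond order on average at the transition state. As to the look of the whole structure, the blind forecast that the transition state would be late does not hold: the transition state is central.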